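What barrier does each of the two possible orientations have when `[CH:6]#[N+:1][NH-:2]` adds across the triple bond of `COC(=O)CC[C:9]#[CH:3]`?

Start with the groups on the reacting atoms. In the three-atom partner, C6 at one end bears a single hydrogen and is triple-bonded to N1, which carries the formal positive charge. N2 at the other end bears a single hydrogen and the formal negative charge. Neither end of this partner bears any other group. In the alkyne, C3 bears a hydrogen, and C9 bears the side chain: two methylene groups and then the methyl ester group. Neither alkyne carbon is bonded directly to the ester group.

Both ends of the three-atom partner must bond to the alkyne, and there are two ways to pair them. Two bonds form on each path. On the substituted carbon at carbon path, C6-C9 and N2-C3 form: `[CH:6]#[N+:1][NH-:2].COC(=O)CC[C:9]#[CH:3]>>COC(=O)CC[c:9]1[cH:6][n:1][nH:2][cH:3]1`. On the substituted carbon at nitrogen path, C6-C3 and N2-C9 form: `[CH:6]#[N+:1][NH-:2].COC(=O)CC[C:9]#[CH:3]>>COC(=O)CC[c:9]1[nH:2][n:1][cH:6][cH:3]1`. Each product has a five-membered ring of three carbons and two nitrogens, and the two differ in the neighbours of the chain-bearing carbon. In `COC(=O)CC[c:9]1[cH:6][n:1][nH:2][cH:3]1`, C9 stands between the ring carbons C6 and C3. In `COC(=O)CC[c:9]1[nH:2][n:1][cH:6][cH:3]1`, C9 stands between C3 and N2, the ring nitrogen bearing hydrogen.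

The forecaster reasoned that the ester group would have almost no electronic influence on the triple bond. It reasoned that the alkyne would behave as a plain alkyl-substituted terminal alkyne with its larger orbital coefficient on C3. The forecaster thought that C6 would carry the largest coefficient of the three-atom partner and would be its dominant end. Pairing C6 with C3 should join the two largest coefficients and should keep the bond from C6 away from the chain. Attack of C6 at C9 should join coefficients of unlike size and should place that bond at the substituted carbon. The forecaster expected that the substituted carbon at nitrogen path would have the lower barrier.

Unless something else is named, barriers are counted from the separated molecules and given in electronic energy, in the gas phase, at ωB97M-V/def2-TZVP//B3LYP-D3(BJ)/def2-SVP. On the two barriers, the blind forecast that the substituted carbon at nitrogen path would have the lower barrier does not hold: the barrier in electronic energy above the separated molecules at ωB97M-V/def2-TZVP//B3LYP-D3(BJ)/def2-SVP in the gas phase on the substituted carbon at nitrogen path, 8.3 kcal/mol, and that on the substituted carbon at carbon path, 9.2 kcal/mol, are about the same.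

That leaves the transition states themselves, and the measure for them is the change in each forming bond. Here the bond orders are of Wiberg's kind, in the IAO basis, at B3LYP-D3(BJ)/def2-SVP. Take the substituted carbon at carbon path. C6-C9 has made 18% of its change in bond order at the transition state of the substituted carbon at carbon path, and N2-C3 has made 16% of its change in bond order. C6-C9 and N2-C3 are about equally far along at the transition state of the substituted carbon at carbon path, with a synchronicity of 0.92 at the transition state of the substituted carbon at carbon path.

The substituted carbon at nitrogen path comes next, with the pairing of the ends reversed. C6-C3 has made 18% of its change in bond order at the transition state of the substituted carbon at nitrogen path, and N2-C9 has made 17% of its change in bond order. C6-C3 and N2-C9 are about equally far along at the transition state of the substituted carbon at nitrogen path, with a synchronicity of 0.97 at the transition state of the substituted carbon at nitrogen path.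

Where on each path do these saddle points stand? The transition state is early in both paths.

What, then, is the verdict between the two paths? The barrier in electronic energy above the separated molecules at ωB97M-V/def2-TZVP//B3LYP-D3(BJ)/def2-SVP in the gas phase of the substituted carbon at carbon path and that of the substituted carbon at nitrogen path lie 0.9 kcal/mol apart, which counts as about the same. With that gap, the substituted carbon at nitrogen path and the substituted carbon at carbon path lie too close to name a winner.

Do the two transition states differ in the share of bond change they have reached? The mean share of their change in bond order that the two forming bonds have made at the transition state of the substituted carbon at nitrogen path, 17%, and that at the transition state of the substituted carbon at carbon path, 17%, are about the same.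

For the two products, the reaction energy in electronic energy between the separate, relaxed molecules of the two sides at ωB97M-V/def2-TZVP//B3LYP-D3(BJ)/def2-SVP in the gas phase on the substituted carbon at nitrogen path, -114.2 kcal/mol, is lower than that on the substituted carbon at carbon path, -110.7 kcal/mol.

One further comparison closes the answer: the barrier in electronic energy above the separated molecules at B3LYP-D3(BJ)/def2-SVP in the gas phase on the substituted carbon at carbon path, 5.7 kcal/mol, is higher than that on the substituted carbon at nitrogen path, 3.9 kcal/mol.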